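Look at the step on the board, `CC(C)C[C-:4]([C:9](C)=[CH2:7])[N+:8](C)=[CH2:3]>>CC(C)C[C:4]1=[C:9](C)[CH2:7][CH2:3][N:8]1C`, and tell me: which bonds have to be made and which broken? C3-C7 forms, and no bond breaks outright. C3 and C7 are the two methylene ends of the reactant, and once they are joined, a five-membered ring runs through N8, C3, C7, C9 and C4. What happens to the bonds around that ring? N8-C3 drops to a single bond, C9-C7 drops to a single bond, and C4-C9 rises to a double bond. The formal charges on C4 and N8 are gone in the neutral product.

The step drawn here, read from left to right, is a 1,5-electrocyclisation of a C-vinyl azomethine ylide.

Where do the structures come from? The saddle point and the minima on both sides were optimised at B3LYP-D3(BJ)/def2-SVP, and every other level you will hear about today is a single point on those geometries. So you have two questions. How high is the barrier, and how far does the number differ from level to level?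

Unless something else is named, barriers are counted from the reactant at its lowest located minimum and given in electronic energy, in the gas phase, at B3LYP-D3(BJ)/def2-SVP. What does the climb come to? The calculation gives a 9.1 kcal/mol barrier in electronic energy above the reactant at its lowest located minimum at B3LYP-D3(BJ)/def2-SVP in the gas phase. Leave the dispersion term out and you have an 8.7 kcal/mol barrier in electronic energy above the reactant at its lowest located minimum at B3LYP/def2-SVP//B3LYP-D3(BJ)/def2-SVP in the gas phase. Change the functional and you meet a 9.6 kcal/mol barrier in electronic energy above the reactant at its lowest located minimum at M06-2X/6-31G(d)//B3LYP-D3(BJ)/def2-SVP in the gas phase. Keep that functional, change the basis set, and you find a 10.4 kcal/mol barrier in electronic energy above the reactant at its lowest located minimum at M06-2X/def2-TZVP//B3LYP-D3(BJ)/def2-SVP in the gas phase. Keep that basis set, change the functional once more, and you arrive at an 8.3 kcal/mol barrier in electronic energy above the reactant at its lowest located minimum at ωB97M-V/def2-TZVP//B3LYP-D3(BJ)/def2-SVP in the gas phase.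

Now the reaction energies, in the same order of levels. The ring closure comes with a reaction energy that comes to -45.4 kcal/mol in electronic energy between the reactant and the product, each at its lowest located minimum at B3LYP-D3(BJ)/def2-SVP in the gas phase. With the dispersion term left out, you have a reaction energy that comes to -46.4 kcal/mol in electronic energy between the reactant and the product, each at its lowest located minimum at B3LYP/def2-SVP//B3LYP-D3(BJ)/def2-SVP in the gas phase. Next stands a reaction energy that comes to -51.9 kcal/mol in electronic energy between the reactant and the product, each at its lowest located minimum at M06-2X/6-31G(d)//B3LYP-D3(BJ)/def2-SVP in the gas phase. After it comes a reaction energy that comes to -47.8 kcal/mol in electronic energy between the reactant and the product, each at its lowest located minimum at M06-2X/def2-TZVP//B3LYP-D3(BJ)/def2-SVP in the gas phase. The last level gives a reaction energy that comes to -51.7 kcal/mol in electronic energy between the reactant and the product, each at its lowest located minimum at ωB97M-V/def2-TZVP//B3LYP-D3(BJ)/def2-SVP in the gas phase.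

And the shifts in the barrier, counted against the geometry's own level? Take the dispersion term on its own: at B3LYP-D3(BJ)/def2-SVP, in electronic energy, the D3(BJ) dispersion term moves the barrier, counted from the reactant at its lowest located minimum, by 0.4 kcal/mol: the two values count as about the same. Next in line, set against B3LYP-D3(BJ)/def2-SVP, M06-2X/6-31G(d)//B3LYP-D3(BJ)/def2-SVP moves the barrier, counted from the reactant at its lowest located minimum, by 0.5 kcal/mol: the two values count as about the same; both barriers are in electronic energy in the gas phase. With the basis set changed, set against B3LYP-D3(BJ)/def2-SVP, M06-2X/def2-TZVP//B3LYP-D3(BJ)/def2-SVP raises the barrier, counted from the reactant at its lowest located minimum, by 1.3 kcal/mol; both barriers are in electronic energy in the gas phase. And for the last level, set against B3LYP-D3(BJ)/def2-SVP, ωB97M-V/def2-TZVP//B3LYP-D3(BJ)/def2-SVP moves the barrier, counted from the reactant at its lowest located minimum, by 0.8 kcal/mol: the two values count as about the same; both barriers are in electronic energy in the gas phase.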